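Let us put the two molecules on the board: `C[C:4]#[N+:7][N-:9]c1ccccc1` and `Cl[C:6]#[CH:1]`. The larger one is an open chain of three atoms, C4, N7 and N9. C4 carries a methyl group and is drawn with a triple bond to N7. N7 has a formal plus charge, while N9 has a formal minus charge and carries a phenyl group. The smaller one is a two-carbon triple bond, with chlorine on C6 and hydrogen on C1. Both ends of the chain, C4 and N9, have to find a new partner among the two triple-bonded carbons, and there are two ways to pair them.

One pairing we draw as `C[C:4]#[N+:7][N-:9]c1ccccc1.Cl[C:6]#[CH:1]>>C[c:4]1[n:7][n:9](-c2ccccc2)[c:6](Cl)[cH:1]1`. Here C4-C1 and N9-C6 form, and the carbon with the chlorine ends up bonded to the nitrogen with the phenyl group. This is the substituted carbon at nitrogen path. The other pairing we draw as `C[C:4]#[N+:7][N-:9]c1ccccc1.Cl[C:6]#[CH:1]>>C[c:4]1[n:7][n:9](-c2ccccc2)[cH:1][c:6]1Cl`. Here C4-C6 and N9-C1 form, and the carbon with the chlorine ends up bonded to the carbon with the methyl group. This is the substituted carbon at carbon path. Each product is a five-membered ring with two neighbouring nitrogens. The two rings carry the same three groups, and what differs is where the chlorine and the hydrogen stand.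

Three questions go up on the board. How far have the new bonds come at each transition state? How high is each barrier from the common zero? Can we name one path over the other?

We will track how far each new bond has come, and bond orders are Wiberg bond orders in the IAO basis, at B3LYP-D3(BJ)/def2-SVP. Take the pairing that puts the chlorine-bearing carbon on nitrogen. Its optimised saddle point shows 2.34 Å for C4-C1 and 2.54 Å for N9-C6 at the transition state of the substituted carbon at nitrogen path. C4-C1 has made 16% of its change in bond order, and N9-C6 has made 12% of its change in bond order.

Now we turn to the pairing that puts the chlorine-bearing carbon on carbon. Here the optimised structure has 2.33 Å for C4-C6 and 2.48 Å for N9-C1 at the transition state of the substituted carbon at carbon path. C4-C6 has made 17% of its change in bond order, and N9-C1 has made 12% of its change in bond order.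

With both saddle points drawn, we can ask for their heights, and unless something else is named, barriers are counted from the separated molecules and given in electronic energy, in the gas phase, at ωB97M-V/def2-TZVP//B3LYP-D3(BJ)/def2-SVP. Setting the two paths side by side, the barrier in electronic energy above the separated molecules at ωB97M-V/def2-TZVP//B3LYP-D3(BJ)/def2-SVP in the gas phase on the substituted carbon at carbon path, 7.2 kcal/mol, and that on the substituted carbon at nitrogen path, 7.4 kcal/mol, are about the same. As for the gap between them, the barrier in electronic energy above the separated molecules at ωB97M-V/def2-TZVP//B3LYP-D3(BJ)/def2-SVP in the gas phase of the substituted carbon at nitrogen path and that of the substituted carbon at carbon path lie 0.2 kcal/mol apart, which counts as about the same.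

Which path do we name, then? The substituted carbon at carbon path and the substituted carbon at nitrogen path lie too close to name a winner.

Let us look inside each transition state. How do the two new bonds stand against each other? At the transition state of the substituted carbon at nitrogen path, C4-C1 and N9-C6 are about equally far along. For the other pairing, C4-C6 and N9-C1 are about equally far along at the transition state of the substituted carbon at carbon path.

And where do the transition states lie along their paths? The transition state is early in both paths.

What about the two rings at the far side of the reaction? Setting the products beside each other, the reaction energy in electronic energy between the separate, relaxed molecules of the two sides at ωB97M-V/def2-TZVP//B3LYP-D3(BJ)/def2-SVP in the gas phase on the substituted carbon at nitrogen path, -112.8 kcal/mol, is higher than that on the substituted carbon at carbon path, -115.0 kcal/mol.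

Our geometries come with energies of their own, and there the barrier in electronic energy above the separated molecules at B3LYP-D3(BJ)/def2-SVP in the gas phase on the substituted carbon at carbon path, 3.9 kcal/mol, and that on the substituted carbon at nitrogen path, 3.8 kcal/mol, are about the same.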